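In `[H]/N=[C:7]1/[CH2:6][C:1]1(C)[OH:4]>>C[C:1](=[O:4])[CH:6]=[C:7]=N.[H][H]` H4-H6 forms, while C6-H6, C1-C7 and O4-H4 break. The steps of one class all share one pattern of changing bonds between the same elements; in this step a hydrogen-hydrogen bond forms, a carbon-carbon bond breaks, a carbon-hydrogen bond breaks, a hydrogen-oxygen bond breaks, a carbon-carbon single bond becomes a double bond and a carbon-oxygen single bond becomes a double bond; the members are steps that start from one molecule, taken from two public data sets and computed anew. In the steps of one class the same bonds change and the same ones share an atom; the members have at most 8 non-hydrogen atoms.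

The reactant `[H]/N=[C:7]1/[CH2:6][C:1]1(C)[OH:4]` is a three-membered carbon ring made of C1, C6 and C7. C1 carries a methyl group and a hydroxyl group, whose oxygen O4 bears H4. C6 is the ring methylene, with H6 as one of its two hydrogens. C7 carries an exocyclic imine: a double bond to a nitrogen that bears one hydrogen. The ring opens at C1-C7, which breaks. O4-H4 and C6-H6 break as well, and the new bond H4-H6 gives molecular hydrogen, `[H][H]`. What remains is the open chain `C[C:1](=[O:4])[CH:6]=[C:7]=N`. In it C1-O4 rises to a double bond, leaving C1 a ketone carbon that bears the methyl group, O4 and C6. C6-C7 rises to a double bond as well, leaving C6 with one hydrogen and C7 between two double bonds, one to C6 and one to the nitrogen: a ketenimine.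

Gas phase, electronic energies, barriers from the minimum at the reactant end of the path; the geometries come from B3LYP-D3(BJ)/def2-SVP. This step's barrier is 70.2 kcal/mol at B3LYP/def2-SVP and 69.6 kcal/mol at B3LYP-D3(BJ)/def2-SVP: it moves by -0.6 kcal/mol. The class's own record, 42 steps computed alike: a median move of -1.5 kcal/mol, eight of ten from -1.9 kcal/mol to -1.1 kcal/mol: this step lies over the upper end of that span. What carries over to a next step computed alike is the barrier at B3LYP/def2-SVP plus the class's median, with an allowance of 0.4 kcal/mol, as an estimate of the barrier at B3LYP-D3(BJ)/def2-SVP: it held in eight of ten or more of these steps. Left as it stands, this step's 70.2 kcal/mol at B3LYP/def2-SVP lies 0.6 kcal/mol from its barrier at B3LYP-D3(BJ)/def2-SVP; the sum with the median, 68.7 kcal/mol, is 0.9 kcal/mol off, outside the allowance; for this one step adding the median widens the miss. This step belongs to the 42 steps counted. This step's barrier is better taken from ωB97M-V/def2-TZVP, which on the same geometries gives 80.0 kcal/mol.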